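At the reactant end of the path two separate molecules lie side by side: `Cl[C:8]#[N+:1][N-:3]c1ccccc1` and `CO[CH:6]=[CH2:5]`. In the former a chlorine atom sits on C8, C8 is drawn with a triple bond to N1, N1 carries a formal positive charge, and N3, which carries the formal negative charge, holds the phenyl ring. In the latter C5 is an unsubstituted methylene end, joined by a double bond to C6, and C6 bears the methoxy group. The product is `CO[C@@H:6]1[N:3](c2ccccc2)[N:1]=[C:8](Cl)[CH2:5]1`, a ring of five atoms in which C8, N1, N3, C6 and C5 are all members. Comparing the drawings shows what has to happen. C8-C5 forms and N3-C6 forms, so the ring closes at both ends of the three-atom unit. C8-N1 drops to a double bond, and C5-C6 drops to a single bond. The chlorine atom stays on C8, the phenyl ring stays on N3, and the methoxy group stays on C6, which becomes a stereocentre next to nitrogen.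

The drawings leave several things open. Does the ring close in a single event or through an intermediate? Where on the path does the energy reach its top, and how high is that top? How long are the two new bonds at that place, and what bond orders do they have? To read such values a convention is needed: by bond order is meant the Wiberg bond order in the IAO basis. For the energies, energies are given in electronic energy at B3LYP-D3(BJ)/def2-SVP in the gas phase, unless something else is named, and a barrier is counted from the complex of the two partners.

On the question of an intermediate, the path runs in one stage. The reacting atoms form a ring of five atoms at the saddle point, so both contacts, carbon to carbon and nitrogen to carbon, are to be inspected in the same structure. As for its location, the transition state lies at 25% of the stretch of the path in which the bonds change; judged by how far the bond changes have come, the transition state is early. The things to look at there are the two gaps across which the partners face each other and the bond orders that have built up in them: 25% into the stretch of the path in which the bonds change, the electronic energy at B3LYP-D3(BJ)/def2-SVP in the gas phase stands at 5.4 kcal/mol above the complex of the two partners; C8-C5 is 2.41 Å long (bond order 0.21), N3-C6 is 2.60 Å long (0.12). The height of this top is, in the calculation, a barrier of 5.4 kcal/mol in electronic energy above the complex of the two partners at B3LYP-D3(BJ)/def2-SVP in the gas phase. A single-point energy on the same geometry yields a barrier of 9.1 kcal/mol in electronic energy above the complex of the two partners at ωB97M-V/def2-TZVP//B3LYP-D3(BJ)/def2-SVP in the gas phase.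

How far along the path does each new bond reach the midpoint of its change? For the carbon-carbon contact, C8-C5 is half changed at 43% of the stretch of the path in which the bonds change. For the nitrogen-carbon contact, N3-C6 is half changed at 62% of that stretch.

What remains is the product end, where the five-membered ring is to be examined for the final lengths of its two new bonds and for the energy of the closed structure: 99% into the stretch of the path in which the bonds change, the electronic energy at B3LYP-D3(BJ)/def2-SVP in the gas phase stands at 51.4 kcal/mol below the complex of the two partners; C8-C5 is 1.52 Å long (bond order 1.00), N3-C6 is 1.59 Å long (0.86).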